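In `O=[N+]([O-])[C:7]1=[C:1](Cl)[CH2:5][N:4]=[N:3][CH2:8]1>>O=[N+]([O-])[C:7]([C:1](Cl)=[CH2:5])=[CH2:8].[N:4]#[N:3]` the bonds that have to be broken are C5-N4 and C8-N3, and the bonds that have to be remade are C5-C1, C7-C8, N3-N4 and C1-C7, each of which joins atoms already joined in the reactant. The step drawn here, read from left to right, is a retro-Diels-Alder loss of dinitrogen from a 3,6-dihydropyridazine to a diene.

The reactant `O=[N+]([O-])[C:7]1=[C:1](Cl)[CH2:5][N:4]=[N:3][CH2:8]1` is a ring of six atoms. Starting from C7, the ring runs through C1, C5, N4, N3 and C8 and back to C7. As drawn it holds two double bonds, C1-C7 between two carbons and N3-N4 between two nitrogens. The methylene carbons C5 and C8 stand between these two units, each linking one ring carbon of the first to one nitrogen of the second.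

The substituents all lie on one side of the ring. C7 carries the nitro group and C1 carries a chlorine atom, so both groups sit on neighbouring atoms of the carbon-carbon double bond. C5 and C8 carry two hydrogens each, and N3 and N4 carry no substituent. The two breaking bonds therefore have different neighbours as drawn: C5 is joined to the chlorine-bearing C1, and C8 is joined to the nitro-bearing C7.

C5-N4 breaks and C8-N3 breaks, and this releases N3 and N4 from the ring as dinitrogen, `[N:4]#[N:3]`, in which the double bond N3-N4 of the reactant has become a triple bond. In the same step C5-C1 rises to a double bond, C7-C8 rises to a double bond, and C1-C7 drops to a single bond. What remains is the diene `[CH2:5]=[C:1](Cl)[C:7](=[CH2:8])[N+](=O)[O-]`, an open chain of four carbons in the sequence C5, C1, C7, C8, with a methylene group at each end. The chlorine atom stays on C1 and the nitro group stays on C7, and these two carbons are now the inner atoms of the chain. One ring molecule has become two open molecules.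

How far have C5-N4 and C8-N3 come at the saddle point, and where does that place this step among others of its class?

Counted from the minimum at the reactant end of the path, the energies are electronic, at B3LYP-D3(BJ)/def2-SVP in the gas phase; how far a bond has come is measured by the share made of its change in Wiberg bond order from end to end of the path. The step has a barrier of 9.7 kcal/mol and a reaction energy of -33.2 kcal/mol. At the saddle point C5-N4 measures 1.94 Å (bond order 0.51) and C8-N3 measures 1.74 Å (bond order 0.64). On the mean the two breaking bonds have come 40% of their way at the saddle point; the 274 steps of its class computed alike show a median of 38%, eight of ten between 35% and 41%: this step lies at the upper edge of that span. Cut in two at their median reaction energy, -31.5 kcal/mol, these steps part so: the more downhill half has its saddle points at a median of 38%, the other half at 39%: in this class the two halves do not part clearly; this step is of the more downhill half. Beside two other classes computed alike, from the most downhill on, each with its median reaction energy and the median of how far the bonds have come at its saddle points: this step's own class, 274 steps: -31.5 kcal/mol, 38%; 54 steps of the kind a ring closure of an alpha-diazoimine to a 1,2,3-triazole: -22.4 kcal/mol, 20%; 71 steps of the kind a 1,3-dipolar cycloaddition of nitrous oxide to an alkene: +0.9 kcal/mol, 42%. On the same geometries the more reliable ωB97M-V/def2-TZVP gives this step a reaction energy of -39.2 kcal/mol. At ωB97M-V/def2-TZVP the median reaction energy for this step's class would be about -36 kcal/mol in place of -31.5 kcal/mol. At ωB97M-V/def2-TZVP the median reaction energy for the 1,3-dipolar cycloaddition of nitrous oxide to an alkene would be about -5 kcal/mol in place of +0.9 kcal/mol, so over half of the steps counted for it are downhill, not uphill.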